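`C[C@@H](c1ccc(Br)cc1)[CH:6]=[O+:1][BH-:4](C)C`

I have to make H4-C6 and break B4-H4 in `C[C@@H](c1ccc(Br)cc1)[CH:6]=[O+:1][BH-:4](C)C>>C[C@@H](c1ccc(Br)cc1)[CH2:6][O:1][B:4](C)C`. The step drawn here, read from left to right, is a hydride shift from boron to carbon in the Lewis adduct of a borane and a carbonyl compound. I read the left side. B4 carries two methyl groups and H4, and it is joined to O1. O1 is drawn double to C6. B4 has a formal minus charge and O1 a formal plus charge. C6 carries one hydrogen and is joined to a carbon with a methyl group and a bromophenyl ring. That carbon is a stereocentre. Now the right side. The former H4 is bonded to C6. C6-O1 drops to a single bond. B4 keeps O1 and both methyl groups, and both formal charges are gone.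

Now the questions. How high is the barrier? What do I mean by "the barrier", when one saddle point can carry several numbers? How far does the number move with the kind of energy? How far does it move with the level?

I set my terms: the level is ωB97M-V/def2-TZVP//B3LYP-D3(BJ)/def2-SVP in the gas phase and the energies are given in electronic energy, unless something else is named; a barrier is counted from the reactant at its lowest located minimum. For this transfer of H4, the calculation finds a barrier of 11.5 kcal/mol in electronic energy above the reactant at its lowest located minimum at ωB97M-V/def2-TZVP//B3LYP-D3(BJ)/def2-SVP in the gas phase.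

I go through the kinds of energy, one at a time. Zero-point energy is my next stop, and there I write down a barrier of 10.7 kcal/mol in electronic energy with zero-point energy above the reactant at its lowest located minimum at ωB97M-V/def2-TZVP//B3LYP-D3(BJ)/def2-SVP in the gas phase. Enthalpy brings me to a barrier of 10.4 kcal/mol in enthalpy above the reactant at its lowest located minimum at ωB97M-V/def2-TZVP//B3LYP-D3(BJ)/def2-SVP in the gas phase. Free energy comes next, with a barrier of 11.6 kcal/mol in free energy (harmonic, 1 atm) above the reactant at its lowest located minimum at ωB97M-V/def2-TZVP//B3LYP-D3(BJ)/def2-SVP in the gas phase. The low modes get their own treatment in a barrier of 11.3 kcal/mol in free energy (low modes after Grimme, 1 atm) above the reactant at its lowest located minimum at ωB97M-V/def2-TZVP//B3LYP-D3(BJ)/def2-SVP in the gas phase.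

The standard state of a dissolved species fixes the concentration to which its free energy is referred. I switch to that state. The harmonic treatment now gives a barrier of 11.6 kcal/mol in free energy (harmonic, 1 M) above the reactant at its lowest located minimum at ωB97M-V/def2-TZVP//B3LYP-D3(BJ)/def2-SVP in the gas phase. The low-mode treatment gives a barrier of 11.3 kcal/mol in free energy (low modes after Grimme, 1 M) above the reactant at its lowest located minimum at ωB97M-V/def2-TZVP//B3LYP-D3(BJ)/def2-SVP in the gas phase.

Next I keep the geometries and swap the level. Side by side, with the saddle point and the minima on both sides kept as optimised at B3LYP-D3(BJ)/def2-SVP, the barrier in electronic energy above the reactant at its lowest located minimum in the gas phase comes to 12.3 kcal/mol at B3LYP-D3(BJ)/def2-SVP, 11.9 kcal/mol at B3LYP-D3(BJ)/6-31G(d), 11.5 kcal/mol at M06-2X/def2-TZVP, 11.5 kcal/mol at ωB97X-D/def2-TZVP and 11.5 kcal/mol at ωB97M-V/def2-TZVP. I take the shifts one at a time. In electronic energy in the gas phase, the change from B3LYP-D3(BJ)/def2-SVP to B3LYP-D3(BJ)/6-31G(d)//B3LYP-D3(BJ)/def2-SVP moves the barrier, counted from the reactant at its lowest located minimum, by 0.5 kcal/mol, which counts as about the same. In electronic energy in the gas phase, the change from B3LYP-D3(BJ)/def2-SVP to M06-2X/def2-TZVP//B3LYP-D3(BJ)/def2-SVP moves the barrier, counted from the reactant at its lowest located minimum, by 0.8 kcal/mol, which counts as about the same. In electronic energy in the gas phase, the change from B3LYP-D3(BJ)/def2-SVP to ωB97X-D/def2-TZVP//B3LYP-D3(BJ)/def2-SVP moves the barrier, counted from the reactant at its lowest located minimum, by 0.8 kcal/mol, which counts as about the same.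

Where does the step lead? I note a reaction energy of -48.8 kcal/mol in electronic energy between the minima at the two ends of the path at B3LYP-D3(BJ)/def2-SVP in the gas phase. I also note a reaction energy of -49.0 kcal/mol in electronic energy between the minima at the two ends of the path at ωB97M-V/def2-TZVP//B3LYP-D3(BJ)/def2-SVP in the gas phase.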